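The question: which bonds change in the step `C/[N:4]=[N+:5](\C)[N-:8]C(=O)C(F)(F)F.N#CC[C:3]#[CH:2]>>C[N:4]1[N:5](C)[N:8](C(=O)C(F)(F)F)[CH:2]=[C:3]1CC#N`, and how high is its barrier?

At the saddle point the reacting atoms form a ring of five atoms: N4, N5 and N8 from the nitrogen chain of `C/[N:4]=[N+:5](\C)[N-:8]C(=O)C(F)(F)F`, and C3 and C2 from the triple bond of `[CH:2]#[C:3]CC#N`. The chain holds three nitrogens in a row. N4 carries a methyl group and is drawn with a double bond to N5. N5 carries the other methyl group and the formal positive charge. N8 carries the formal negative charge and the trifluoroacetyl group. N4 and N8 are the two ends of the chain, and each of them needs a new bond to carbon if a ring is to close. In the alkyne, C2 is the terminal carbon and bears the hydrogen, and C3 is the inner carbon and bears the cyanomethyl group.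

The product `C[N:4]1[C:3](CC#N)=[CH:2][N:8](C(=O)C(F)(F)F)[N:5]1C` tells which end goes to which carbon. N4 is bonded to C3 and N8 is bonded to C2, so N4-C3 forms and N8-C2 forms in the same step. The nitrogen with the methyl group thus ends up on the carbon with the cyanomethyl group, and the nitrogen with the trifluoroacetyl group ends up on the carbon with the hydrogen. N4-N5 drops to a single bond, and C3-C2 drops to a double bond. N5-N8 is drawn as a single bond on both sides. The ring of the product runs from N4 through N5, N8, C2 and C3 back to N4, and its only drawn double bond lies between C2 and C3. The product is drawn with no formal charges. The cyano group and the trifluoromethyl group stand outside the ring, and as drawn they keep all their bonds.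

No structure was relaxed in a solvent: each number there rests on single points at the gas-phase geometries and is set against the gas phase; energies are electronic, at B3LYP-D3(BJ)/def2-SVP, the barrier counted from the complex of the two partners; 0.5 kcal/mol or less counts as about the same.

The calculation finds for this step a barrier of 17.2 kcal/mol in the gas phase.

In acetonitrile the conductor-like model lowers the barrier by 0.1 kcal/mol and SMD lowers it by 0.1 kcal/mol: both count as about the same as in the gas phase.

In toluene the conductor-like model lowers the barrier by 0.1 kcal/mol and SMD lowers it by 0.3 kcal/mol: both count as about the same as in the gas phase.

Between the two solvents in the conductor-like model the barrier differs by 0.0 kcal/mol, which counts as about the same.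

The charges are IAO charges.

The labelled atoms are the three chain nitrogens N4, N5 and N8 and the two alkyne carbons C2 and C3, and at them N4-C3 and N8-C2 form, N4-N5 drops to a single bond and C3-C2 drops to a double bond.

Signs aside, the labelled atoms bear 0.26 e less charge at the transition state than at the reactant end of the path.

Take 100 steps computed alike whose labelled atoms bear over 0.10 e less charge, signs aside, at the transition state: acetonitrile in the conductor-like model lowers the barrier in 31 of them, leaves it about the same in 35 and raises it in 34; this step is among the 35 with about the same barrier; in SMD acetonitrile leaves this step's barrier about the same.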